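Exam question: in `[Cl:7][C:8][Cl:6].CC(C)(C(F)(F)F)[C:4]#[CH:3]>>CC(C)(C(F)(F)F)[C:4]1=[CH:3][C@@:8]1([Cl:7])[Cl:6]`, which bonds have to be made and which broken, and between which labelled atoms?

As drawn, from left to right, this step is an addition of a singlet carbene to an alkyne (a cyclopropene forms).

C8-C3 and C8-C4 have to be made, and no bond has to be broken outright. Both new bonds start from the same carbon, C8. On the left stand two separate molecules. The carbene `[Cl:7][C:8][Cl:6]` is neutral, and its carbon C8 carries two chlorine atoms, Cl6 and Cl7, and no further atom. The alkyne `[CH:3]#[C:4]C(C)(C)C(F)(F)F` has C3 and C4 joined by a triple bond at the end of its chain: C3 carries one hydrogen, and C4 is bonded to a carbon that bears two methyl groups and a trifluoromethyl group. On the right stands one molecule, the cyclopropene `CC(C)([C:4]1=[CH:3][C:8]1([Cl:7])[Cl:6])C(F)(F)F`. Its ring has three atoms, all of them carbon. C3-C4, a triple bond on the left, is a double bond on the right. C8 has four bonds on the right: two to chlorine and two to the carbons of the former triple bond.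

The geometries come from B3LYP-D3(BJ)/def2-SVP and stay the same at both levels; each reaction energy is taken between the separate, relaxed molecules of the two sides; all energies are electronic energies in the gas phase. For this step the calculation gives a reaction energy of -74.4 kcal/mol at B3LYP-D3(BJ)/def2-SVP and of -65.4 kcal/mol at B3LYP-D3(BJ)/def2-TZVP; the shift is +9.0 kcal/mol. For this class (239 counted steps), shifts run from +6.8 kcal/mol to +9.2 kcal/mol in eight cases of ten, with a median of +8.1 kcal/mol; among those counted, this step lies inside that span. On a further step of the class, the class's rule gives its reaction energy at B3LYP-D3(BJ)/def2-TZVP as the one at B3LYP-D3(BJ)/def2-SVP plus 8.1 kcal/mol, with a margin of 1.3 kcal/mol, as far as that span reaches from the median; that margin is on the change of level alone. For this step the rule yields -74.4 kcal/mol plus 8.1 kcal/mol, that is -66.3 kcal/mol; the calculation at B3LYP-D3(BJ)/def2-TZVP has -65.4 kcal/mol, 0.9 kcal/mol away, inside the margin.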